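`c1coc([C:9](CCC/[CH:8]=[CH:4]/[CH:3]=[CH2:5])=[CH2:1])n1`

What has to be made here? Two new bonds, C5-C1 and C8-C9, in `c1coc([C:9](CCC/[CH:8]=[CH:4]/[CH:3]=[CH2:5])=[CH2:1])n1>>c1coc([C@:9]23CCC[C@@H:8]2[CH:4]=[CH:3][CH2:5][CH2:1]3)n1`. What has to give way for them? C5-C3, C4-C8 and C1-C9 each drop to a single bond, and C3-C4 rises to a double bond. The atoms C1, C5, C3, C4, C8 and C9 form a six-membered ring in the product, and that ring shares C8 and C9 with a five-membered ring closed through three methylene groups. C9 also carries the oxazole ring. As drawn, from left to right, this step is an intramolecular Diels-Alder reaction.

Any barrier for this step belongs to a level, and a sceptic asks for that level before anything else. The saddle point and the minima on both sides were optimised at B3LYP-D3(BJ)/def2-SVP in gas phase. At that saddle point the ring fusion is trans. How high is the barrier at the level of the geometry? What does each other level give for this one saddle point? How far apart do those numbers lie?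

Unless something else is named, an energy here is an electronic energy at B3LYP-D3(BJ)/def2-SVP in the gas phase, and a barrier is counted from the reactant at its lowest located minimum. For this step the calculation finds a barrier in electronic energy above the reactant at its lowest located minimum at B3LYP-D3(BJ)/def2-SVP in the gas phase that comes to 21.1 kcal/mol. A single point with another basis set yields a barrier in electronic energy above the reactant at its lowest located minimum at B3LYP-D3(BJ)/6-31G(d)//B3LYP-D3(BJ)/def2-SVP in the gas phase that comes to 21.3 kcal/mol. A single point with another functional and another basis set yields a barrier in electronic energy above the reactant at its lowest located minimum at PBE0-D3(BJ)/def2-TZVP//B3LYP-D3(BJ)/def2-SVP in the gas phase that comes to 21.5 kcal/mol.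

What of the balance between the two ends of the step? Each number for it belongs to a level too, and has to be taken in the same order. The calculation arrives at a reaction energy in electronic energy between the separate, relaxed molecules of the two sides at B3LYP-D3(BJ)/def2-SVP in the gas phase that comes to -25.7 kcal/mol. On those geometries, the other basis set brings a reaction energy in electronic energy between the separate, relaxed molecules of the two sides at B3LYP-D3(BJ)/6-31G(d)//B3LYP-D3(BJ)/def2-SVP in the gas phase that comes to -25.2 kcal/mol. On the same geometries, the other functional and basis set bring a reaction energy in electronic energy between the separate, relaxed molecules of the two sides at PBE0-D3(BJ)/def2-TZVP//B3LYP-D3(BJ)/def2-SVP in the gas phase that comes to -30.8 kcal/mol.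

One question remains for the barrier: what does each change of level amount to, taken one at a time against the geometry's own level? For the other basis set, going from B3LYP-D3(BJ)/def2-SVP to B3LYP-D3(BJ)/6-31G(d)//B3LYP-D3(BJ)/def2-SVP, in electronic energy in the gas phase, moves the barrier, counted from the reactant at its lowest located minimum, by 0.2 kcal/mol, which counts as about the same. For the other functional and basis set, going from B3LYP-D3(BJ)/def2-SVP to PBE0-D3(BJ)/def2-TZVP//B3LYP-D3(BJ)/def2-SVP, in electronic energy in the gas phase, moves the barrier, counted from the reactant at its lowest located minimum, by 0.4 kcal/mol, which counts as about the same.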